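`FC(F)[CH2:6][OH:7].Fc1c(F)c(F)c([C:8](C(F)F)=[O:3])c(F)c1F>>FC(F)[CH:6]=[O:7].Fc1c(F)c(F)c([C@H:8](C(F)F)[OH:3])c(F)c1F`

`FC(F)[CH2:6][OH:7].COC(OC)[C:8](C(F)F)=[O:3]>>FC(F)[CH:6]=[O:7].COC(OC)[C@@H:8](C(F)F)[OH:3]`

The two reactions drawn here belong to one class: read from left to right, each is an uncatalysed transfer of two hydrogens from an alcohol to a carbonyl group.

The alcohol is the same in both reactions: a two-carbon chain with a difluoromethyl group at one end and C6 at the other, where C6 carries H6 and the hydroxyl oxygen O7, and O7 carries H7. The core of the ketone is shared as well: its carbonyl carbon C8 is double-bonded to O3 and carries a difluoromethyl group. The bond changes are also the same for the pentafluorophenyl member and the dimethoxymethyl member. H6-C8 forms and H7-O3 forms, while H6-C6 breaks and O7-H7 breaks. C6-O7 rises to a double bond, and C8-O3 drops to a single bond.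

The one group that is changed sits directly on C8, a reacting atom that gains a bond to the former H6. In the pentafluorophenyl member it is a benzene ring bearing five fluorines, joined to C8 through a ring carbon. In the dimethoxymethyl member it is a single carbon bearing two methoxy groups and one hydrogen, joined to C8 through that carbon.

Each reaction gives the same aldehyde, with C6 double-bonded to O7 and the difluoromethyl group on C6. The other product is a secondary alcohol, with H6, the H7-O3 hydroxyl, the difluoromethyl group and the changed group all on C8.

The two barriers have the same kind of zero: the separated molecules; at 1.0 kcal/mol or less a gap counts as too close to call; both levels use one set of geometries, optimised at B3LYP-D3(BJ)/def2-SVP; every barrier below is an electronic energy in the gas phase.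

The barriers at B3LYP-D3(BJ)/def2-SVP are 20.4 kcal/mol for the pentafluorophenyl member and 16.4 kcal/mol for the dimethoxymethyl member; the gap is 4.0 kcal/mol, and the lower barrier is the dimethoxymethyl member's.

For the pentafluorophenyl member the barrier at B3LYP-D3(BJ)/def2-TZVP is 28.5 kcal/mol, for the dimethoxymethyl member it is 25.2 kcal/mol; between the two lies a gap of 3.3 kcal/mol, the dimethoxymethyl member being the lower.

The pentafluorophenyl member's barrier moves by +8.1 kcal/mol from B3LYP-D3(BJ)/def2-SVP to B3LYP-D3(BJ)/def2-TZVP, the dimethoxymethyl member's by +8.8 kcal/mol; the gap between the two, counted as the dimethoxymethyl member's barrier less the pentafluorophenyl member's, changes from -4.0 kcal/mol to -3.3 kcal/mol, by 0.7 kcal/mol.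

Taking the counted pairs of the class together, 271 pairs of 267 reactions, a barrier's move has a median size of 5.6 kcal/mol, a gap's move one of 0.4 kcal/mol, and eight of ten gaps move by no more than 0.8 kcal/mol; where the gap is called at B3LYP-D3(BJ)/def2-SVP, in 163 pairs, the order holds at B3LYP-D3(BJ)/def2-TZVP in 129, turns in none and is too close to call in 34; this pair is one of those counted.

If a further pair of this class is in question, the gap at B3LYP-D3(BJ)/def2-TZVP is usually found within 0.8 kcal/mol of the gap at B3LYP-D3(BJ)/def2-SVP; the barriers themselves move at least twice as far: 5.6 kcal/mol in the median against 0.4 kcal/mol; none of these numbers says how accurate either level is.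

For this pair the gap's move is 0.7 kcal/mol: within the 0.8 kcal/mol that covers eight cases of ten; the dimethoxymethyl member has the lower barrier at B3LYP-D3(BJ)/def2-SVP and at B3LYP-D3(BJ)/def2-TZVP alike: the order holds.

How often such an estimate holds was counted on some computed cases of the class; for further cases it may hold less often.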